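The bonds to make and break can be read straight from the drawing, `Clc1cccc(/[CH:2]=[CH:4]/[CH2:6][B:9](Cl)Cl)c1>>Clc1cccc([C@H:2]([B:9](Cl)Cl)[CH:4]=[CH2:6])c1`: B9-C2 forms and B9-C6 breaks. Boron, with its two chlorines, starts on the methylene end C6 of a three-carbon chain and finishes on C2, the carbon that carries the chlorinated benzene ring. The double bond has to shift as well: C6-C4 rises to a double bond and C4-C2 drops to a single bond. C6 ends up as the terminal carbon of a vinyl group, and C2 ends up holding the ring, the boron and that vinyl group.

The step drawn here, read from left to right, is a 1,3-borotropic shift of an allylboron compound.

The saddle point and the minima on both sides were optimised at B3LYP-D3(BJ)/def2-SVP, and every other level here is a single point on those structures. As a synthetic chemist I have two plain questions. How high is the climb for boron on its way from C6 to C2? And how far does that number differ from one level to the next?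

Here the level is B3LYP-D3(BJ)/def2-SVP in the gas phase, energies are told in electronic energy and a barrier is measured from the reactant at its lowest located minimum, save where something else is named.

Take the shifts before the barriers. The first single point to look at is M06-2X/def2-TZVP. Set against B3LYP-D3(BJ)/def2-SVP, M06-2X/def2-TZVP//B3LYP-D3(BJ)/def2-SVP lowers the barrier, counted from the reactant at its lowest located minimum, by 4.6 kcal/mol; both barriers are in electronic energy in the gas phase. Now change the name of the functional and keep the basis set of the geometry, which brings in ωB97X-D/def2-SVP. Set against B3LYP-D3(BJ)/def2-SVP, ωB97X-D/def2-SVP//B3LYP-D3(BJ)/def2-SVP lowers the barrier, counted from the reactant at its lowest located minimum, by 2.9 kcal/mol; both barriers are in electronic energy in the gas phase. Then keep that functional and change the basis set, which gives ωB97X-D/6-311+G(d,p). Set against B3LYP-D3(BJ)/def2-SVP, ωB97X-D/6-311+G(d,p)//B3LYP-D3(BJ)/def2-SVP lowers the barrier, counted from the reactant at its lowest located minimum, by 2.0 kcal/mol; both barriers are in electronic energy in the gas phase.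

So what does boron have to pay for the trip? The starting point is a 26.0 kcal/mol barrier at B3LYP-D3(BJ)/def2-SVP in the gas phase, in electronic energy, above the reactant at its lowest located minimum. In the same order of levels, the next entry is a 21.4 kcal/mol barrier at M06-2X/def2-TZVP//B3LYP-D3(BJ)/def2-SVP in the gas phase, in electronic energy, above the reactant at its lowest located minimum. After that the calculation has a 23.1 kcal/mol barrier at ωB97X-D/def2-SVP//B3LYP-D3(BJ)/def2-SVP in the gas phase, in electronic energy, above the reactant at its lowest located minimum. The last of the four is a 24.0 kcal/mol barrier at ωB97X-D/6-311+G(d,p)//B3LYP-D3(BJ)/def2-SVP in the gas phase, in electronic energy, above the reactant at its lowest located minimum.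

What about the two ends of the step, with boron on C6 in one and on C2 in the other? The geometry's own level assigns a 6.0 kcal/mol reaction energy at B3LYP-D3(BJ)/def2-SVP in the gas phase, in electronic energy, between the reactant and the product, each at its lowest located minimum. The first single point assigns a 5.4 kcal/mol reaction energy at M06-2X/def2-TZVP//B3LYP-D3(BJ)/def2-SVP in the gas phase, in electronic energy, between the reactant and the product, each at its lowest located minimum. Next in line stands a 5.4 kcal/mol reaction energy at ωB97X-D/def2-SVP//B3LYP-D3(BJ)/def2-SVP in the gas phase, in electronic energy, between the reactant and the product, each at its lowest located minimum. The list closes with a 4.9 kcal/mol reaction energy at ωB97X-D/6-311+G(d,p)//B3LYP-D3(BJ)/def2-SVP in the gas phase, in electronic energy, between the reactant and the product, each at its lowest located minimum.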